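Start with the drawing, and read off what sits at each reacting atom: `C1CCC(/[CH:2]=[CH:4]\[CH2:1][SiH3:7])C1>>C1CCC([C@H:2]([SiH3:7])[CH:4]=[CH2:1])C1`. The step drawn here, read from left to right, is a 1,3-silyl shift of an allylsilane. What do you have on the left? You have a cyclopentane ring with a three-carbon chain attached through C2. The ring has five carbons, and all of them are saturated. C2 is the alkene carbon joined to that ring, and it bears one hydrogen. C4 is its alkene partner, also with one hydrogen. C1 is a methylene carbon next to C4, and it holds the silyl group. The silicon of that group, Si7, carries three hydrogens, and C1 is its one bond to carbon. As drawn, the ring and C1 stand cis across the C4-C2 double bond, and the reactant has no stereocentre.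

Which atoms take part, then? You can follow them along a single chain: Si7, C1, C4, C2. What changes at silicon? Si7-C1 breaks and Si7-C2 forms, in the same step. What about the carbons between? C1-C4 rises to a double bond, and C4-C2 drops to a single bond. The cyclopentane ring keeps all its bonds, and every hydrogen stays on the atom that held it.

What is new on the right? C1 is now a methylene end, doubly bonded to C4, so the chain ends in a vinyl group. C2 is now a saturated stereocentre bearing hydrogen, the silyl group, that vinyl group and the cyclopentyl ring, and the product is drawn as one enantiomer. On geometries from B3LYP-D3(BJ)/def2-SVP throughout: electronic energies in the gas phase, with barriers from the reactant at its lowest located minimum. At B3LYP-D3(BJ)/def2-SVP this step's barrier is 51.7 kcal/mol, at ωB97M-V/def2-TZVP 49.6 kcal/mol: a move by -2.1 kcal/mol. Its class, 138 steps computed alike, has a median of -1.5 kcal/mol for that change, with eight of ten from -2.7 kcal/mol to 0.0 kcal/mol: this step lies inside that span. A next step of this class computed alike: its barrier at B3LYP-D3(BJ)/def2-SVP plus the class's median, give or take 1.5 kcal/mol, is what to expect at ωB97M-V/def2-TZVP: it held in eight of ten or more of these steps. For this step the sum is 50.2 kcal/mol and the barrier at ωB97M-V/def2-TZVP 49.6 kcal/mol: 0.6 kcal/mol apart, within the allowance; taken as it is, the barrier at B3LYP-D3(BJ)/def2-SVP misses that at ωB97M-V/def2-TZVP by 2.1 kcal/mol; this step is itself among the 138 steps counted.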